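Question: what happens between this azide and this alkyne, which atoms end up bonded, and how high is the barrier of the step?

In the azide `N#CC[N:6]=[N+:2]=[N-:8]`, N6 carries a methylene group, and that methylene carbon carries the cyano group. N6 is joined to N2, and N2 is joined to the terminal atom N8, which carries no substituent. As drawn, N2 bears a positive formal charge, N8 a negative one, and N6 none. In the alkyne `CCOC(=O)[C:3]#[CH:9]`, C3 carries the ethyl ester group through its carbonyl carbon, and C9 carries a hydrogen. C3 and C9 are joined by a triple bond. So each molecule offers two ends: N6 and N8 on the azide, C3 and C9 on the alkyne.

The product as drawn is `CCOC(=O)[c:3]1[n:6](CC#N)[n:2][n:8][cH:9]1`. Its ring has five atoms: C3, N6, N2, N8 and C9. Walking round that ring shows which ends have met. N6-C3 forms and N8-C9 forms, so two bonds form in this step, and the chain of three nitrogens closes onto the two alkyne carbons. N6 keeps its methylene group and C3 keeps the ester group, so these two substituents stand on neighbouring ring atoms. C9, the ring neighbour of N8 and C3, keeps its hydrogen. The former triple bond C3-C9 is now a ring bond. The formal charges of the azide are gone from the drawn product. The cyano group and the ester group come through unchanged, and every atom of both reactants stands in the product, so nothing leaves.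

The drawn structures settle which atoms join; the height of the barrier has to come from the calculation.

No structure was relaxed in a solvent: each number there rests on single points at the gas-phase geometries and is set against the gas phase; energies are electronic, at B3LYP-D3(BJ)/def2-SVP, the barrier counted from the complex of the two partners; 0.5 kcal/mol or less counts as about the same.

For this step the calculation finds a barrier of 18.1 kcal/mol in the gas phase.

With the conductor-like model, acetonitrile raises the barrier by 0.5 kcal/mol; toluene raises it by 0.3 kcal/mol: both count as about the same as in the gas phase.

With SMD, acetonitrile lowers the barrier by 0.1 kcal/mol; toluene lowers it by 0.5 kcal/mol: both count as about the same as in the gas phase.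

For toluene SMD leaves the barrier 0.8 kcal/mol below the conductor-like model's, the larger of the two gaps between the models.

Charges are IAO charges.

The labelled atoms are the azide nitrogens N6, N2 and N8 and the alkyne carbons C3 and C9, where N6-C3 and N8-C9 form and where N2-N8 and C3-C9 drop in bond order.

At the transition state the labelled atoms bear 0.24 e less charge, signs aside, than at the reactant end of the path.

Take 100 steps computed alike whose labelled atoms bear over 0.10 e less charge, signs aside, at the transition state: acetonitrile in the conductor-like model lowers the barrier in 31 of them, leaves it about the same in 37 and raises it in 32; this step is among the 37 with about the same barrier; in SMD acetonitrile leaves this step's barrier about the same.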